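`[H]/N=[CH:4]\CC[NH:7][C:8](=O)O`

A: C4 in the reactant is an imine carbon: it carries the imine nitrogen, the hydrogen H4 and a chain of two methylene carbons. That chain ends at N7, which bears one hydrogen and the carboxyl carbon C8. The reaction as drawn is `[H]/N=[CH:4]\CC[NH:7][C:8](=O)O>>[H]/N=[C:4](\CC[NH2:7])[C:8](=O)O`.

B: What must happen to get from one side to the other?

A: C8-N7 breaks and C8-C4 forms. C4-H4 breaks and N7-H4 forms. C8 and H4 trade places between C4 and N7 in a single step. The reacting atoms C4, H4, N7 and C8 form a ring of four atoms at the transition state.

B: What would one look for, from the structures alone?

A: The forecaster judged that nothing in this framework would offer a low-energy route. It expected a barrier above that of ordinary polar additions. It reasoned that the lone pair of N7 would be tied up with the carbonyl, which would make N7 a poor leaving partner for C8.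

B: And the sequence?

A: The forecaster expected heavy-atom reorganization to lead. C8-N7 should loosen and C8 should begin bonding to C4 before N7 would pull on H4. Only then would N7 draw H4 across, so N7-H4 should form after the saddle. The forecaster pictured a path in two stages, with the carboxyl group sliding over and the hydrogen jumping next. The forecaster judged that the transition state would be central.

B: Then let us walk the path. On what footing do the energies and bonds stand?

A: Barriers are counted from the minimum at the reactant end of the path; unless something else is named they are given in electronic energy, in the gas phase, at B3LYP-D3(BJ)/def2-SVP. The bond orders are of Wiberg's kind, in the IAO basis.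

B: Which atoms do we look at on the climb?

A: Take the four bonds around C4 and N7: at 1% of the stretch of the path in which the bonds change the electronic energy at B3LYP-D3(BJ)/def2-SVP in the gas phase is 30.5 kcal/mol above the minimum at the reactant end of the path, with C8-C4 at 2.49 Å (bond order 0.02), N7-H4 at 1.95 Å (0.01), C4-H4 at 1.08 Å (0.89), C8-N7 at 1.43 Å (1.03).

B: Where does the transition state lie?

A: The transition state lies at 25% of the stretch of the path in which the bonds change.

B: How high is it?

A: The calculation assigns the step a 93.8 kcal/mol barrier in electronic energy above the minimum at the reactant end of the path at ωB97M-V/def2-TZVP//B3LYP-D3(BJ)/def2-SVP in the gas phase. The path's own profile carries a 92.9 kcal/mol barrier in electronic energy above the minimum at the reactant end of the path at B3LYP-D3(BJ)/def2-SVP in the gas phase. The blind forecast of 70.0 kcal/mol for the barrier in electronic energy above the minimum at the reactant end of the path at B3LYP-D3(BJ)/def2-SVP in the gas phase lies 22.9 kcal/mol under the calculated value.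

B: Do C4-H4 and N7-H4 change one after the other?

A: Along the path C4-H4 and N7-H4 change together.

B: And C8-N7 against N7-H4?

A: For that pair, the blind forecast that C8-N7 would change before N7-H4 along the path does not hold: along the path N7-H4 changes before C8-N7. The forecast that the path would run in two stages does not hold: along the path the bonds change in one stage.

B: How far have the bonds got at the transition state?

A: The blind forecast that the transition state would be central holds: the four forming and breaking bonds have made 48% of their change in bond order at the transition state, on average: by that measure (under 40% early, over 60% late) it is central; where it lies on the way, in per cent of the stretch, is another measure.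

B: What of C8-C4 and C8-N7 further along?

A: The bonds at C8 are the ones to read: at 75% of the stretch of the path in which the bonds change the electronic energy at B3LYP-D3(BJ)/def2-SVP in the gas phase is 44.8 kcal/mol above the minimum at the reactant end of the path, with C8-C4 at 1.65 Å (bond order 0.84), N7-H4 at 1.02 Å (0.90), C4-H4 at 2.62 Å (0.00), C8-N7 at 1.80 Å (0.44). The point at 75% of that stretch is not the path's end: its energy stands 31.4 kcal/mol above the minimum at the product end of the path. The calculation gives a reaction energy of 13.4 kcal/mol in electronic energy between the minima at the two ends of the path at B3LYP-D3(BJ)/def2-SVP in the gas phase.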